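The methylsulfonyl member: `C/[N+:6]([CH2-:2])=[CH:4]\C#N.CS(=O)(=O)/[CH:1]=[CH:9]/C>>CS(=O)(=O)[C@@H:1]1[CH2:2][N:6](C)[C@@H:4](C#N)[C@H:9]1C`

The cyano member: `C/[N+:6]([CH2-:2])=[CH:4]\C#N.C/[CH:9]=[CH:1]/C#N>>C[N:6]1[CH2:2][C@@H:1](C#N)[C@H:9](C)[C@@H:4]1C#N`

One class holds both reactions shown: taken from left to right as drawn, either one is a 1,3-dipolar cycloaddition of an azomethine ylide to an alkene.

The methylsulfonyl member carries a methylsulfonyl group on C1 where the cyano member carries a cyano group; that is the single change between the two reactions. On the left-hand side of each reaction stand two separate molecules. One is the azomethine ylide, the same in both members: N6 bears a methyl group and a formal positive charge, a double bond joins it to C4, which bears a cyano group of its own, and its other neighbour is the methylene end C2, with a formal negative charge. The other is an alkene, C1 doubly bonded to C9, with a methyl group on C9. The right-hand side of each reaction is one molecule holding a five-membered ring and no formal charges. Two new bonds stand there that the left-hand side lacks: C4-C9 forms and C2-C1 forms. C9-C1 drops to a single bond, and the double bond at N6 is gone, with a single bond in its place. The changed group sits directly on C1, an atom whose bonds change, on both sides: on the left on an alkene carbon, on the right on a ring carbon that is bonded to C2 and C9.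

What is compared throughout is the reaction energy at B3LYP-D3(BJ)/def2-SVP in the gas phase; the structures of reactants and products were optimised once, at B3LYP-D3(BJ)/def2-SVP, and their harmonic frequencies come from that level too; for both members the reaction energy is taken between the separate, relaxed molecules of the two sides, right-hand side less left-hand side; reaction energies are ranked with their signs, the more negative being the lower, and not ranked at 1.0 kcal/mol or less apart; zero-point correction means adding, for each molecule, the energy that its harmonic vibrations keep at absolute zero.

In electronic energy the methylsulfonyl member shows a reaction energy of -61.3 kcal/mol, the cyano member one of -53.9 kcal/mol: a difference of 7.4 kcal/mol, and the methylsulfonyl member lies lower.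

The reaction energies in the zero-point-corrected energy are -56.1 kcal/mol (the methylsulfonyl member) and -48.7 kcal/mol (the cyano member); the difference comes to 7.4 kcal/mol, and the lower value belongs to the methylsulfonyl member.

The difference, the cyano member's reaction energy less the methylsulfonyl member's, is what a formal exchange would cost or give: the cyano member's reaction forwards together with the methylsulfonyl member's backwards.

As the kind of energy changes, the methylsulfonyl member's reaction energy shifts by +5.2 kcal/mol, the cyano member's by +5.2 kcal/mol: the difference stays at +7.4 kcal/mol, the same to the tenth.

For this class the count runs over 381 pairs, which draw on 354 reactions: this change of the kind of energy shifts a reaction energy by 5.2 kcal/mol and the difference within a pair by 0.3 kcal/mol, median sizes; in eight pairs out of ten the difference changes by at most 0.6 kcal/mol; for the 298 pairs that can be ranked in electronic energy, the ranking in the zero-point-corrected energy is the same in 289, reversed in none and too close to call in 9; this pair is part of that count.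

For a pair of the class that was not counted, carry the difference in electronic energy over unchanged; eight times out of ten the difference in the zero-point-corrected energy lies within 0.6 kcal/mol of that; of the 298 ranked pairs the ranking survives in 289; for a single reaction energy the median shift is 5.2 kcal/mol, two times the difference's 0.3 kcal/mol or more; agreement between the two settings is counted; the accuracy of the harmonic treatment is a separate matter.

The rule holds exactly here: the difference is the same to the tenth at both settings; in electronic energy as in the zero-point-corrected energy, the lower reaction energy belongs to the methylsulfonyl member.

How often such an estimate holds was counted on some computed cases of the class; for further cases it may hold less often.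

With the geometries unchanged, a better level, ωB97M-V/def2-TZVP, gives electronic reaction energies of -66.2 kcal/mol for the methylsulfonyl member and -62.6 kcal/mol for the cyano member.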